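Which groups sit on the atoms that react, and next to them, in this step: `C[C:11]1=[CH:7][C@@H:4]2[C:3](=O)[O:9][C@H:5]1[CH:1]=[C:6]2c1cccs1>>C[c:11]1[cH:7][cH:4][c:6](-c2cccs2)[cH:1][cH:5]1.O=[C:3]=[O:9]`? The two bridgehead carbons, C4 and C5, each carry one hydrogen. C4 is bonded to the carbonyl carbon C3 and to C6, and C6 bears a thiophene ring, attached through the ring carbon next to sulfur. C5 is bonded to the ester oxygen O9 and to C11, and C11 bears the methyl group.

As drawn, from left to right, this step is a retro-Diels-Alder loss of carbon dioxide from the bicyclic adduct of a 2-pyrone and an alkyne.

What links the two bridgeheads in the adduct? Three links of two atoms each run from C4 to C5: the ester link through C3 and O9, a double bond between C7 and C11, and a double bond between C6 and C1.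

Which bonds are lost? C4-C3 breaks and C5-O9 breaks, and the ester link leaves the skeleton whole. In the carbon dioxide that it forms, O9-C3 rises to a double bond.

What is new in the hydrocarbon part? It is a benzene ring of six carbons, running C4, C6, C1, C5, C11, C7. C4-C7, C4-C6, C11-C5 and C5-C1 gain double-bond character. C4 and C5 are bridgeheads no longer: each is a ring carbon that bears its hydrogen alone. The methyl group and the thiophene ring now stand para to each other.

Geometries from B3LYP-D3(BJ)/def2-SVP; on them electronic energies in the gas phase, barriers from the reactant at its lowest located minimum. 14.4 kcal/mol at B3LYP-D3(BJ)/def2-SVP, 19.4 kcal/mol at ωB97M-V/def2-TZVP: this step's barrier moves by +5.0 kcal/mol between the two. Over 357 steps of the class, computed alike, that change has a median of +4.8 kcal/mol; its middle eight tenths run from +4.3 kcal/mol to +5.3 kcal/mol: this step lies inside that span. The barrier at ωB97M-V/def2-TZVP of a next step computed alike is estimated by its barrier at B3LYP-D3(BJ)/def2-SVP with the class's median added, give or take 0.5 kcal/mol: the sum lay that near in eight of ten or more of the steps counted. This step's own barriers, 14.4 kcal/mol at B3LYP-D3(BJ)/def2-SVP and 19.4 kcal/mol at ωB97M-V/def2-TZVP, differ by 5.0 kcal/mol; the class's median added gives a sum of 19.2 kcal/mol, 0.2 kcal/mol away: within the allowance. This step is one of the 357 steps counted.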